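Which bonds between the labelled atoms have to be made and which have to be broken in `CC(=O)C[C@:3]1([N:4](C)C)[N:1]=[N:6]1>>CC(=O)C[C:3][N:4](C)C.[N:1]#[N:6]`?

The step drawn here, read from left to right, is a loss of dinitrogen from a diazirine to a carbene.

Two bonds break, C3-N1 and C3-N6, and the drawing shows no new bond between atoms that were apart. N1-N6 rises to a triple bond. The reactant `CC(=O)C[C:3]1([N:4](C)C)[N:1]=[N:6]1` holds a three-membered ring of C3, N1 and N6, with the double bond between the two nitrogens. C3 is the one carbon of that ring, and it carries two groups outside the ring. One is a dimethylamino group, attached through N4, with both methyl groups on that nitrogen. The other is a methylene carbon bonded to a ketone carbonyl carbon, which in turn bears a methyl group. Neither ring nitrogen bears a hydrogen or a substituent, and no atom in the drawing has a formal charge. The products are two molecules. One is the carbene `CC(=O)C[C:3][N:4](C)C`, in which C3 is bonded to two atoms, N4 and the methylene carbon, and bears no hydrogen. The other is dinitrogen `[N:1]#[N:6]`, made up of N1 and N6 alone.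

As its zero a barrier has the reactant at its lowest located minimum; the barriers told here are electronic energies, all at B3LYP-D3(BJ)/def2-SVP; nothing was optimised in a solvent model: the gas-phase geometries are kept, and the energy in such a model is computed on them as they are. In a conductor-like polarizable continuum model of acetonitrile this step's barrier is 15.8 kcal/mol; in the SMD (solvation model based on density) continuum model of acetonitrile it is 15.9 kcal/mol, a shift of +0.1 kcal/mol with the change of model. In the class as counted, 105 steps, eight of ten shifts lie from +0.1 kcal/mol to +1.0 kcal/mol, around a median of +0.6 kcal/mol; this step is one of the counted; it lies at the lower edge of that span. If a further step of this class is in question, the estimate of the barrier in the SMD model of acetonitrile is the value in the conductor-like model of acetonitrile plus 0.6 kcal/mol, in most cases within 0.5 kcal/mol (so far does the span reach from its median); such a margin leaves each model's own error aside; more than half of the median shift is margin here (0.5 kcal/mol of 0.6 kcal/mol): the direction carries to a further step, the size much less so. Carried out on this step, the rule gives 15.8 kcal/mol plus 0.6 kcal/mol, that is 16.4 kcal/mol; in the SMD model of acetonitrile the calculation finds 15.9 kcal/mol; the gap, 0.5 kcal/mol, lies inside the margin; with nothing added the gap would be 0.1 kcal/mol: on this step the rule does worse than leaving the barrier as it is.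

How often such an estimate holds was counted on some computed cases of the class; for further cases it may hold less often.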